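Question: follow the reaction `c1ccc([CH:3]=[N+:4]=[N-:6])cc1.C1CC[C:5](=[S:2])CC1>>c1ccc([C@@H:3]2[N:4]=[N:6][C:5]3(CCCCC3)[S:2]2)cc1` along its path, from the reactant end to the product end, and state how high its barrier is and where its transition state lies.

Two bonds have to be made, C3-S2 and N6-C5, and neither is present in the reactants. No bond has to be broken outright. C3-N4 drops to a single bond and S2-C5 drops to a single bond, each of them drawn double on the reactant side. N6-N4 is drawn double on both sides of the arrow. As drawn, from left to right, this step is a 1,3-dipolar cycloaddition of a diazo compound to a thiocarbonyl group.

In the diazo compound, C3 carries a phenyl ring and one hydrogen and is joined to N4. N4 bears the formal plus charge and the terminal N6 bears the formal minus charge. In the thiocarbonyl partner, C5 is a member of a six-membered carbon ring and is doubly bonded to S2. Each new bond joins an atom of one partner to an atom of the other: C3 pairs with S2, and N6 pairs with C5. N4 takes no new partner. C3, N4, N6, C5 and S2 therefore make up a five-membered ring in the product, with S2 between C3 and C5 and with N4 and N6 side by side. C5 then belongs to both rings, and C3 carries four different groups.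

From here on, the level is B3LYP-D3(BJ)/def2-SVP in the gas phase and the energies are given in electronic energy, unless something else is named; a barrier is counted from the complex of the two partners. Also, the bond orders are of Wiberg's kind, in the IAO basis.

The atoms to look at are the two pairs, C3 with S2 and N6 with C5. At 26% of the stretch of the path in which the bonds change the electronic energy at B3LYP-D3(BJ)/def2-SVP in the gas phase is 6.7 kcal/mol above the complex of the two partners, with C3-S2 at 2.69 Å (bond order 0.14), N6-C5 at 2.38 Å (0.16).

How high is the barrier? The calculation gives the step a barrier of 8.5 kcal/mol in electronic energy above the complex of the two partners at B3LYP-D3(BJ)/def2-SVP in the gas phase; beside it stands a barrier of 10.0 kcal/mol in electronic energy above the complex of the two partners at ωB97M-V/def2-TZVP//B3LYP-D3(BJ)/def2-SVP in the gas phase.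

Where does the transition state lie? The transition state lies at 42% of the stretch of the path in which the bonds change.

How far have the two forming bonds changed at that point? The two forming bonds have made 31% of their change in bond order at the transition state, on average: by that measure (under 40% early, over 60% late) it is early; where it lies on the way, in per cent of the stretch, is another measure. Along the path the bonds change in one stage.

Now back to the same two pairs, C3 with S2 and N6 with C5. At 51% of the stretch of the path in which the bonds change the electronic energy at B3LYP-D3(BJ)/def2-SVP in the gas phase is 7.8 kcal/mol above the complex of the two partners, with C3-S2 at 2.44 Å (bond order 0.40), N6-C5 at 2.06 Å (0.45).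

At 51% of that stretch the path is not yet at its end: the energy there lies 29.0 kcal/mol above the minimum at the product end of the path. The step as a whole has a reaction energy of -21.2 kcal/mol in electronic energy between the minima at the two ends of the path at B3LYP-D3(BJ)/def2-SVP in the gas phase. B3LYP-D3(BJ)/def2-SVP puts this step's reaction energy too high: on the same geometries ωB97M-V/def2-TZVP gives -29.4 kcal/mol.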